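`c1ccc([C:8]([CH2:9][O:5][CH:7]=[CH2:3])=[CH2:6])nc1>>c1ccc([C:8](=[CH2:9])[CH2:6][CH2:3][CH:7]=[O:5])nc1`

`OC[C:8]([CH2:9][O:5][CH:7]=[CH2:3])=[CH2:6]>>OC[C:8](=[CH2:9])[CH2:6][CH2:3][CH:7]=[O:5]`

The two reactions shown share their class: either one, taken from left to right as drawn, is a Claisen-type [3,3]-sigmatropic rearrangement of an allyl vinyl or allyl aryl ether, sulfide or amine.

The 2-pyridyl member and the hydroxymethyl member share one chain of six atoms, C3, C7, O5, C9, C8 and C6, and one set of bond changes along it. On the left-hand side of each stands an ether: O5 carries a vinyl group, in which C7 is double-bonded to the end carbon C3, and on its other side the methylene carbon C9. C9 is joined to C8, which bears the terminal methylene C6. On the right-hand side of each stands an aldehyde, with C7 as its carbonyl carbon and O5 as its oxygen. From C7 a carbon chain leads through C3 and C6 to C8, which now bears the terminal methylene C9. The right-hand side has a new bond, C3-C6, and O5-C9 is lost. C7-O5 rises to a double bond, and C3-C7 drops to a single bond. At the other end of the chain, C9-C8 rises to a double bond, and C8-C6 drops to a single bond. The one group that is changed stands directly on C8, an atom whose bonds change, on both sides of both reactions. In the 2-pyridyl member it is a pyridine ring, bonded through the ring carbon next to the ring nitrogen. In the hydroxymethyl member it is a methylene carbon bearing a hydroxyl group.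

Right-hand side less left-hand side, taken between the reactant and the product, each at its lowest located minimum: that is either member's reaction energy; only the medium changes; the reaction energies stay electronic and at B3LYP-D3(BJ)/def2-SVP; lower means more negative or less positive, and a lower member is named only where the two differ by more than 1.0 kcal/mol; in the solvent model no structure is relaxed again: reactants and products stand as optimised in the gas phase.

In the gas phase the reaction energy of the 2-pyridyl member is -16.9 kcal/mol and that of the hydroxymethyl member -20.1 kcal/mol; the difference comes to 3.2 kcal/mol, and the lower value belongs to the hydroxymethyl member.

Taken in a conductor-like polarizable continuum model of toluene, the reaction energy is -17.7 kcal/mol in the 2-pyridyl member's case and -20.5 kcal/mol in the hydroxymethyl member's; the two differ by 2.8 kcal/mol, with the hydroxymethyl member the lower.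

Subtracting the 2-pyridyl member's reaction energy from the hydroxymethyl member's gives the energy of a formal exchange: the hydroxymethyl member's reaction forwards, the 2-pyridyl member's backwards.

The step from the gas phase to the conductor-like model of toluene changes the reaction energy of the 2-pyridyl member by -0.8 kcal/mol and that of the hydroxymethyl member by -0.4 kcal/mol: the difference goes from -3.2 kcal/mol to -2.8 kcal/mol, a change of 0.4 kcal/mol.

From 1,515 reactions of this class 1,477 pairs were formed and counted: the median shift of a reaction energy is 0.6 kcal/mol in size, the median change of a difference 0.3 kcal/mol; eight in ten differences change by 0.6 kcal/mol or less; ranking is possible in the gas phase for 1,083 pairs: in the conductor-like model of toluene the ranking comes out the same in 1,015, opposite in none, too close to call in 68; this pair was itself counted.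

For one more pair from the class, carry the difference in the gas phase over unchanged; eight times out of ten the difference in the conductor-like model of toluene lies within 0.6 kcal/mol of that; of the 1,083 ranked pairs the ranking survives in 1,015; for a single reaction energy the median shift is 0.6 kcal/mol, two times the difference's 0.3 kcal/mol or more; the counts compare one setting with the other and give no verdict on the continuum model.

This pair's own difference changes by 0.4 kcal/mol between the two settings, within the rule's 0.6 kcal/mol; and the hydroxymethyl member keeps the lower reaction energy from the gas phase to the conductor-like model of toluene.

How often such an estimate holds was counted on some computed cases of the class; for further cases it may hold less often.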